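`C/[C:4](=[CH:6]/[CH:9]=[N:5]/c1ccco1)[O:7][SiH:8](C)C`

Look at N5-Si8 and O7-Si8, the bonds you have to make and break in `C/[C:4](=[CH:6]/[CH:9]=[N:5]/c1ccco1)[O:7][SiH:8](C)C>>C[C:4](/[CH:6]=[CH:9]\[N:5](c1ccco1)[SiH:8](C)C)=[O:7]`. The step drawn here, read from left to right, is a 1,5-shift of a silyl group from oxygen to nitrogen. What do you have on the left? An open chain: C4 carries a methyl group and O7 and is joined by a double bond to C6, C6 is joined by a single bond to C9, and C9 is joined by a double bond to N5. You are looking at a silyl enol ether and an imine in one molecule. What sits at silicon? Si8 bears one hydrogen and two methyl groups besides O7. And at nitrogen? N5 carries a furan ring, attached through the ring carbon next to the ring oxygen. C6 and C9 each bear one hydrogen. Now read the right-hand side. N5-Si8 is the new bond, and O7-Si8 is gone. C4-O7 rises to a double bond, C6-C4 drops to a single bond, C9-C6 rises to a double bond, and N5-C9 drops to a single bond. What do you have there? A methyl ketone at C4 and an enamine nitrogen at N5, with three single bonds: to C9, to Si8 and to the furan ring. Reaction energies are differences between the reactant and the product, each at its lowest located minimum; the energies are electronic, in the gas phase; both levels are run on one set of geometries, from B3LYP-D3(BJ)/def2-SVP. For this step the calculation gives a reaction energy of 4.7 kcal/mol at B3LYP-D3(BJ)/def2-SVP and of 6.1 kcal/mol at B3LYP-D3(BJ)/def2-TZVP: a shift of +1.4 kcal/mol. Among the 38 steps counted for this class, shifts run from +1.1 kcal/mol to +2.2 kcal/mol in eight cases of ten, with a median of +1.5 kcal/mol; among those counted, this step lies inside that span. For a further step in this class, its reaction energy at B3LYP-D3(BJ)/def2-SVP plus 1.5 kcal/mol stands for the one at B3LYP-D3(BJ)/def2-TZVP; 0.7 kcal/mol is the margin, that span's farthest reach from its median; the margin is on the shift between the two levels alone, not on how accurate either level is. For this step the rule yields 4.7 kcal/mol plus 1.5 kcal/mol, that is 6.2 kcal/mol, where B3LYP-D3(BJ)/def2-TZVP gives 6.1 kcal/mol; the two values lie 0.1 kcal/mol apart, inside the margin; without the median shift the two values lie 1.4 kcal/mol apart.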